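The forecaster thought at once of what the ring would give up. It saw `O=[c:5]1[nH][cH:8][c:3](O)[n:7]1O`, a five-membered ring with a carbonyl group at C5, a hydroxy group on N7 and another on C3, and beside it `O=[C:5]1N[CH:8]1/[C:3](O)=[N:7]/O`, in which C5 sits in a three-membered ring.

What has to happen can be read from the drawings. N7-C5 breaks, which opens the five-membered ring. C5-C8 forms, which closes the three-membered ring out of C5, C8 and the nitrogen that carries hydrogen. C5, N7, C3 and C8 are the four reacting atoms, and at the transition state they make up a ring of four.

How costly would this be? The forecaster reasoned that a flat, delocalised ring would be traded for a cramped three-membered lactam. It reasoned that the step should therefore cost energy overall. The forecaster judged that the two hydroxy groups would ease the departure of N7 somewhat. It expected the barrier nonetheless to be that of a unimolecular isomerisation that destroys a delocalised ring.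

Where on the path would the saddle point lie? The forecaster argued that a step costing so much energy should have its transition state toward the product. It pictured C5 roughly midway between N7 and C8, and it expected the two reacting bonds to be alike in length, each only partial.

What does the geometry of the saddle point look like? The calculation starts from an N7-C5 distance of 1.41 Å at the reactant end of the path. At the saddle point it gives 2.12 Å for C5-C8 and 2.35 Å for N7-C5 at the transition state. The new bond ends with a C5-C8 distance of 1.50 Å at the product end of the path. The saddle point carries a single imaginary frequency of 334i cm-1, and of the stretching of the two forming and breaking bonds in the imaginary mode, C5-C8 makes up 63%.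

How far has each bond come? One convention is needed for this: by bond order is meant the Wiberg bond order in the IAO basis, by charge the IAO charge, at B3LYP-D3(BJ)/def2-SVP. The calculation gives a bond order of 0.17 for N7-C5 at the transition state and a bond order of 0.26 for C5-C8. Put as progress, N7-C5 has made 85% of its change in bond order, whereas C5-C8 has made 27% of its change in bond order. On the sequence, along the path C5-C8 lags behind N7-C5, and the path runs in one stage. For the pair, the two forming and breaking bonds have made 56% of their change in bond order on average at the transition state. The two bonds of the four-atom ring that stay in place also respond: the calculation finds a bond order of 1.51 for N7-C3 and a bond order of 1.25 for C3-C8.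

Where does the charge go while N7-C5 breaks? The calculation puts -0.04 e on N7 at the reactant end of the path and -0.27 e on N7 at the transition state. For the carbonyl carbon it gives 0.46 e on C5 at the reactant end of the path and 0.53 e on C5 at the transition state.

How high is the climb? A word on the energies comes before the answer: what follows is electronic energy at ωB97M-V/def2-TZVP on geometries from B3LYP-D3(BJ)/def2-SVP in the gas phase wherever nothing else is named, with each barrier counted from the minimum at the reactant end of the path. The calculation gives a barrier of 64.8 kcal/mol in electronic energy above the minimum at the reactant end of the path at ωB97M-V/def2-TZVP//B3LYP-D3(BJ)/def2-SVP in the gas phase. Between the two ends it gives a reaction energy of 28.3 kcal/mol in electronic energy between the minima at the two ends of the path at ωB97M-V/def2-TZVP//B3LYP-D3(BJ)/def2-SVP in the gas phase.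

What became of the guesses, one after the other? On the height: the blind forecast of 55.0 kcal/mol for the barrier in electronic energy above the minimum at the reactant end of the path at ωB97M-V/def2-TZVP//B3LYP-D3(BJ)/def2-SVP in the gas phase came out 9.8 kcal/mol too low. On the new bond: the blind forecast of 1.95 Å for C5-C8 at the transition state came out 0.17 Å too short. On the bond that opens the ring: the forecast of 1.95 Å for N7-C5 came out 0.40 Å too short. On the place of the saddle point along the path: the blind forecast that the transition state would be late does not hold: the saddle point is central.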